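The question: which groups sit at the reacting atoms of `Cl[C:1]#[N+:3][N-:2]c1ccccc1.Brc1ccc([C:4]#[CH:7])cc1>>Cl[c:1]1[n:3][n:2](-c2ccccc2)[cH:7][c:4]1-c1ccc(Br)cc1`, and which bonds are new on the product side?

In the nitrile imine `Cl[C:1]#[N+:3][N-:2]c1ccccc1` a chlorine sits on C1 and a phenyl ring sits on N2. The chain of this molecule runs C1, N3, N2: C1 is joined to N3 by a triple bond and N3 to N2 by a single bond, with a formal positive charge on N3 and a formal negative charge on N2. In the alkyne `[CH:7]#[C:4]c1ccc(Br)cc1` a triple bond joins C4 and C7. C4 carries a phenyl ring with a bromine para to the alkyne, and C7, the terminal carbon, carries a hydrogen. The step drawn here, read from left to right, is a 1,3-dipolar cycloaddition of a nitrile imine to an alkyne.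

The product `Cl[c:1]1[n:3][n:2](-c2ccccc2)[cH:7][c:4]1-c1ccc(Br)cc1` is a single molecule, a pyrazole with a five-membered ring. Two bonds are new in it. C1-C4 forms between the chlorine-bearing carbon and the aryl-bearing alkyne carbon. N2-C7 forms between the phenyl-bearing nitrogen and the terminal alkyne carbon. The ring closes through these two bonds and runs C1, N3, N2, C7, C4. No pair of atoms is parted by the step as drawn. C1-N3 is a triple bond on the left and a ring bond on the right, and C4-C7 likewise. The product is drawn with no formal charges. The chlorine-bearing C1 stands next to the aryl-bearing C4 in the ring, and the hydrogen-bearing C7 stands next to the phenyl-bearing N2.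

Only the level of the energy changes: the geometries are those of B3LYP-D3(BJ)/def2-SVP; electronic energies in the gas phase are used throughout; by reaction energy is meant the difference between the separate, relaxed molecules of the two sides. At M06-2X/def2-TZVP this step's reaction energy is -111.8 kcal/mol; at ωB97M-V/def2-TZVP it is -116.1 kcal/mol: the reaction energy shifts by -4.3 kcal/mol. In this class, with 384 steps counted, the same change of level shifts the reaction energy by -4.0 kcal/mol in the median, by -5.1 kcal/mol to -3.1 kcal/mol in eight of ten; this step is among those counted and lies inside that span. For a further step of this class, the estimate of the reaction energy at ωB97M-V/def2-TZVP is the value at M06-2X/def2-TZVP less 4.0 kcal/mol, with a margin of 1.1 kcal/mol, as far as that span reaches from the median; that margin is on the change of level alone. For this step the rule yields -111.8 kcal/mol less 4.0 kcal/mol, that is -115.8 kcal/mol; the calculation at ωB97M-V/def2-TZVP has -116.1 kcal/mol; 0.3 kcal/mol apart, inside the margin.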